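How high is the barrier of this step, `CS(=O)(=O)[N:9]=[N+:3]=[N-:8].CO/[CH:6]=[CH:5]/C=O>>CO[C@H:6]1[N:9](S(C)(=O)=O)[N:3]=[N:8][C@@H:5]1C=O`, when one saddle point seems to carry several numbers?

Start with the bonds. N9-C6 forms and N8-C5 forms, and each is a new bond. N9-N3 drops to a single bond, and C6-C5 drops to a single bond. The drawn product has a five-membered ring of N9, N3, N8, C5 and C6. C6 keeps the methoxy group, C5 the aldehyde group and N9 the methylsulfonyl group. The step drawn here, read from left to right, is a 1,3-dipolar cycloaddition of an azide to an alkene.

So there are open questions. How high does the saddle point stand above the two separated molecules? Does that height change with the kind of energy, with the method, or with the medium?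

We need a reference first. What follows is electronic energy at ωB97M-V/def2-TZVP on geometries from B3LYP-D3(BJ)/def2-SVP in the gas phase, with each barrier counted from the separated molecules, wherever nothing else is named. In the calculation the step has a 16.5 kcal/mol barrier at ωB97M-V/def2-TZVP//B3LYP-D3(BJ)/def2-SVP in the gas phase, in electronic energy, above the separated molecules.

Now go through the kinds of energy. Zero-point energy is the vibrational energy that a molecule keeps even in its lowest state. Including it, the step has a 17.4 kcal/mol barrier at ωB97M-V/def2-TZVP//B3LYP-D3(BJ)/def2-SVP in the gas phase, in electronic energy with zero-point energy, above the separated molecules. On the geometries' own method the comparison is this: at B3LYP-D3(BJ)/def2-SVP in the gas phase, electronic energy with zero-point energy in place of electronic energy moves the barrier, counted from the separated molecules, by 0.9 kcal/mol: the two values count as about the same.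

Enthalpy comes next, and the step shows a 16.9 kcal/mol barrier at ωB97M-V/def2-TZVP//B3LYP-D3(BJ)/def2-SVP in the gas phase, in enthalpy, above the separated molecules. At B3LYP-D3(BJ)/def2-SVP in the gas phase, enthalpy in place of electronic energy moves the barrier, counted from the separated molecules, by 0.4 kcal/mol: the two values count as about the same.

Free energy is the next kind to place, and here the step has a 31.0 kcal/mol barrier at ωB97M-V/def2-TZVP//B3LYP-D3(BJ)/def2-SVP in the gas phase, in free energy (harmonic, 1 atm), above the separated molecules. At B3LYP-D3(BJ)/def2-SVP in the gas phase, free energy (harmonic, 1 atm) in place of electronic energy raises the barrier, counted from the separated molecules, by 14.5 kcal/mol. Giving the low modes their own treatment, the calculation arrives at a 31.3 kcal/mol barrier at ωB97M-V/def2-TZVP//B3LYP-D3(BJ)/def2-SVP in the gas phase, in free energy (low modes after Grimme, 1 atm), above the separated molecules.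

The standard state is the last choice of this kind. With that choice changed, the step carries a 29.1 kcal/mol barrier at ωB97M-V/def2-TZVP//B3LYP-D3(BJ)/def2-SVP in the gas phase, in free energy (harmonic, 1 M), above the separated molecules. At B3LYP-D3(BJ)/def2-SVP in the gas phase, free energy (harmonic, 1 M) in place of electronic energy raises the barrier, counted from the separated molecules, by 12.6 kcal/mol. The low-mode treatment on this standard state gives a 29.4 kcal/mol barrier at ωB97M-V/def2-TZVP//B3LYP-D3(BJ)/def2-SVP in the gas phase, in free energy (low modes after Grimme, 1 M), above the separated molecules.

Now return to electronic energy and change the method alone. Level after level on the same structures (the saddle point and the minima on both sides, from B3LYP-D3(BJ)/def2-SVP), the barrier in electronic energy above the separated molecules in the gas phase reads 8.5 kcal/mol at B3LYP-D3(BJ)/def2-SVP, 12.7 kcal/mol at M06-2X/6-31G(d), 8.7 kcal/mol at PBE0-D3(BJ)/def2-SVP, 15.0 kcal/mol at ωB97X-D/6-311+G(d,p) and 16.5 kcal/mol at ωB97M-V/def2-TZVP.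

Take three of these in turn against the method that made the geometries. Going from B3LYP-D3(BJ)/def2-SVP to PBE0-D3(BJ)/def2-SVP//B3LYP-D3(BJ)/def2-SVP, in electronic energy in the gas phase, moves the barrier, counted from the separated molecules, by 0.2 kcal/mol: the two values count as about the same. Then, going from B3LYP-D3(BJ)/def2-SVP to M06-2X/6-31G(d)//B3LYP-D3(BJ)/def2-SVP, in electronic energy in the gas phase, raises the barrier, counted from the separated molecules, by 4.2 kcal/mol. Then, going from B3LYP-D3(BJ)/def2-SVP to ωB97X-D/6-311+G(d,p)//B3LYP-D3(BJ)/def2-SVP, in electronic energy in the gas phase, raises the barrier, counted from the separated molecules, by 6.5 kcal/mol.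

Last comes the medium around the molecules. The barrier, counted from the separated molecules, rises by 1.5 kcal/mol on the way from the gas phase into the SMD (solvation model based on density) continuum model of toluene, at B3LYP-D3(BJ)/def2-SVP, in electronic energy, and the barrier, counted from the separated molecules, rises by 2.9 kcal/mol on the way from the gas phase into a conductor-like polarizable continuum model of toluene, at B3LYP-D3(BJ)/def2-SVP, in electronic energy. Then the barrier, counted from the separated molecules, rises by 3.6 kcal/mol on the way from the gas phase into the SMD (solvation model based on density) continuum model of acetonitrile, at B3LYP-D3(BJ)/def2-SVP, in electronic energy, and the barrier, counted from the separated molecules, rises by 5.3 kcal/mol on the way from the gas phase into a conductor-like polarizable continuum model of acetonitrile, at B3LYP-D3(BJ)/def2-SVP, in electronic energy.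

Where does the step lead? The ring closes with a -7.2 kcal/mol reaction energy at B3LYP-D3(BJ)/def2-SVP in the gas phase, in electronic energy, between the minima at the two ends of the path. The path also shows a -16.2 kcal/mol reaction energy at ωB97M-V/def2-TZVP//B3LYP-D3(BJ)/def2-SVP in the gas phase, in electronic energy, between the minima at the two ends of the path.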